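`C[C:7]1=[CH:3][CH2:4][S:5](=O)(=O)[C@H:9]1C`

I start with the ring. It has five atoms. C7 carries a methyl group and a double bond to C3. C9 carries the other methyl group and is bonded to C7 and S5. C4 is a methylene group between C3 and S5, and S5 bears two oxygens.

Here is the step as drawn: `C[C:7]1=[CH:3][CH2:4][S:5](=O)(=O)[C@H:9]1C>>C/[C:7]([CH:3]=[CH2:4])=[CH:9]/C.O=[S:5]=O`.

As drawn, from left to right, this step is a cheletropic loss of sulfur dioxide from a 3-sulfolene to a diene.

I read across the arrow, one bond at a time. C4-S5 breaks. C9-S5 breaks. C4-C3 rises to a double bond. C7-C9 rises to a double bond. C3-C7 drops to a single bond. Sulfur goes off with both oxygens as `O=S=O`, and the carbon chain remains as the diene `C=C/C(C)=C\C`.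

Now my questions. How high is the saddle point between these two ends? Which number do I call the barrier? Which kind of energy do I use, and from where do I count?

I fix the convention now.

What follows is electronic energy at ωB97M-V/def2-TZVP on geometries from B3LYP-D3(BJ)/def2-SVP in the gas phase wherever nothing else is named, with each barrier counted from the reactant at its lowest located minimum.

I take the bare number. This step has a 38.5 kcal/mol barrier in electronic energy above the reactant at its lowest located minimum at ωB97M-V/def2-TZVP//B3LYP-D3(BJ)/def2-SVP in the gas phase.

Now I walk through the kinds of energy, one at a time. Zero-point energy is the energy of vibration that a molecule keeps even at absolute zero. With that term counted in, the step has a 36.5 kcal/mol barrier in electronic energy with zero-point energy above the reactant at its lowest located minimum at ωB97M-V/def2-TZVP//B3LYP-D3(BJ)/def2-SVP in the gas phase.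

Enthalpy is my next stop. The step shows a 36.9 kcal/mol barrier in enthalpy above the reactant at its lowest located minimum at ωB97M-V/def2-TZVP//B3LYP-D3(BJ)/def2-SVP in the gas phase. I also want the correction on its own. Going from electronic energy to enthalpy at B3LYP-D3(BJ)/def2-SVP in the gas phase lowers the barrier, counted from the reactant at its lowest located minimum, by 1.6 kcal/mol.

Free energy comes next, and I take the harmonic treatment. The step carries a 36.1 kcal/mol barrier in free energy (harmonic, 1 atm) above the reactant at its lowest located minimum at ωB97M-V/def2-TZVP//B3LYP-D3(BJ)/def2-SVP in the gas phase.

I switch the treatment of the low modes. The step now has a 35.9 kcal/mol barrier in free energy (low modes after Grimme, 1 atm) above the reactant at its lowest located minimum at ωB97M-V/def2-TZVP//B3LYP-D3(BJ)/def2-SVP in the gas phase. Again I look at the correction alone. Going from electronic energy to free energy (low modes after Grimme, 1 atm) at B3LYP-D3(BJ)/def2-SVP in the gas phase lowers the barrier, counted from the reactant at its lowest located minimum, by 2.6 kcal/mol.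

The standard state is the next thing to change. With the harmonic treatment, I get a 36.1 kcal/mol barrier in free energy (harmonic, 1 M) above the reactant at its lowest located minimum at ωB97M-V/def2-TZVP//B3LYP-D3(BJ)/def2-SVP in the gas phase. With the low modes after Grimme, I get a 35.9 kcal/mol barrier in free energy (low modes after Grimme, 1 M) above the reactant at its lowest located minimum at ωB97M-V/def2-TZVP//B3LYP-D3(BJ)/def2-SVP in the gas phase.

One question is left: where does the count begin? One molecule stands on the left of the arrow. The minimum at the reactant end of the path is a starting point of its own. Counted from there, the step has a 38.5 kcal/mol barrier in electronic energy above the minimum at the reactant end of the path at ωB97M-V/def2-TZVP//B3LYP-D3(BJ)/def2-SVP in the gas phase.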